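`C[S:8](C)=O.N#Cc1cccc([C:6](=[O:7])[O:4][OH:5])c1`

Sulfur S8 of the first partner carries two methyl groups and one oxygen. The second partner has a carbonyl carbon, C6, bonded to O7, to a benzene ring with a cyano group in the meta position, and to O4, which continues through O5 to the hydrogen H5. The step as drawn is `C[S:8](C)=O.N#Cc1cccc([C:6](=[O:7])[O:4][OH:5])c1>>C[S:8](C)(=O)=[O:5].N#Cc1cccc([C:6]([OH:7])=[O:4])c1`. Two bonds form, S8-O5 and H5-O7, and two break, O5-H5 and O5-O4. C6-O7 drops to a single bond, and O4-C6 rises to a double bond. As drawn, from left to right, this step is an oxidation of a sulfoxide to a sulfone by a peracid.

How high is the saddle point of this step, and what number does its height take when the kind of energy or the starting point of the count changes? Unless something else is named, an energy here is an electronic energy at ωB97M-V/def2-TZVP on geometries from B3LYP-D3(BJ)/def2-SVP in the gas phase, and a barrier is counted from the separated molecules. On that convention the step has a barrier in electronic energy above the separated molecules at ωB97M-V/def2-TZVP//B3LYP-D3(BJ)/def2-SVP in the gas phase that comes to 14.7 kcal/mol. Zero-point energy is the next term, and with it the step has a barrier in electronic energy with zero-point energy above the separated molecules at ωB97M-V/def2-TZVP//B3LYP-D3(BJ)/def2-SVP in the gas phase that comes to 14.7 kcal/mol. In enthalpy, the step has a barrier in enthalpy above the separated molecules at ωB97M-V/def2-TZVP//B3LYP-D3(BJ)/def2-SVP in the gas phase that comes to 14.8 kcal/mol.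

The quantity that enters the rate of a step is the difference between the transition state and the reactants at a given temperature and standard state, thermal motion included. For this saddle point the calculation places a barrier in free energy (harmonic, 1 atm) above the separated molecules at ωB97M-V/def2-TZVP//B3LYP-D3(BJ)/def2-SVP in the gas phase that comes to 25.4 kcal/mol. The treatment of low modes is the next setting, and with it the step has a barrier in free energy (low modes after Grimme, 1 atm) above the separated molecules at ωB97M-V/def2-TZVP//B3LYP-D3(BJ)/def2-SVP in the gas phase that comes to 27.3 kcal/mol. The standard state remains. With that setting changed, the step has a barrier in free energy (harmonic, 1 M) above the separated molecules at ωB97M-V/def2-TZVP//B3LYP-D3(BJ)/def2-SVP in the gas phase that comes to 23.5 kcal/mol. With both settings changed, the step has a barrier in free energy (low modes after Grimme, 1 M) above the separated molecules at ωB97M-V/def2-TZVP//B3LYP-D3(BJ)/def2-SVP in the gas phase that comes to 25.4 kcal/mol.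

From where is the barrier counted? Every number so far starts at the separated molecules. The two partners also form a complex, and from that minimum the step has a barrier in electronic energy above the complex of the two partners at ωB97M-V/def2-TZVP//B3LYP-D3(BJ)/def2-SVP in the gas phase that comes to 19.0 kcal/mol. The free-energy count from the same complex gives a barrier in free energy (harmonic, 1 atm) above the complex of the two partners at ωB97M-V/def2-TZVP//B3LYP-D3(BJ)/def2-SVP in the gas phase that comes to 19.7 kcal/mol. The gap between the two zeros has a figure of its own. Counted from the complex of the two partners the barrier in electronic energy at B3LYP-D3(BJ)/def2-SVP in the gas phase is 7.1 kcal/mol higher than counted from the separated molecules. The depth of the complex is no sharp number here: in a double-zeta basis close partners borrow each other's basis functions, and that lowers both the complex and the transition state by a few kcal/mol against the separated molecules.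

Where does the step lead? The step has a reaction energy of -82.9 kcal/mol in electronic energy between the minima at the two ends of the path at ωB97M-V/def2-TZVP//B3LYP-D3(BJ)/def2-SVP in the gas phase. The step also has a reaction energy of -69.0 kcal/mol in electronic energy between the minima at the two ends of the path at B3LYP-D3(BJ)/def2-SVP in the gas phase.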